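What do the drawn structures say before any number is asked for? One partner is `C[C:3]#[N:1]`, a methyl group on the nitrile carbon C3, which is triply bonded to N1. The other is `CC(=O)[CH:8](N)[OH:5]`. Its carbon C8 carries four things: an acetyl group, an amino group, the hydrogen H8 and the hydroxyl oxygen O5, which in turn bears H5. The products are `[H]/[N:1]=[CH:3]/C` and `CC(=O)[C:8](N)=[O:5]`. Two hydrogens therefore change molecules. C8-H8 breaks and C3-H8 forms; O5-H5 breaks and N1-H5 forms. The carbon-oxygen bond C8-O5 rises to a double bond, and the carbon-nitrogen bond of the nitrile goes from triple to double as drawn. The atoms C8, H8, C3, N1, H5 and O5 form a ring of six at the transition state.

What would somebody say who saw only this much? The forecaster reasoned that the amino and hydroxyl groups on C8 should make H8 hydridic, and that C3 should be the electrophilic end of the nitrile. It thought that N1 would be a weak acceptor while the triple bond is intact. The forecaster concluded that the motion of H8 toward C3 would come first, and that N1 would then become basic enough to take H5. All the same, both transfers were expected in a single passage, with a transition state near the middle of it. The forecaster argued that the nitrile would have to rehybridise while a strong bond from carbon to hydrogen is cleaved, so the barrier should be costly.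

Now to the calculation, and a sceptic wants the conventions laid down before anything else. For the energies, the level is B3LYP-D3(BJ)/def2-SVP in the gas phase and the energies are given in electronic energy, unless something else is named; a barrier is counted from the complex of the two partners. For the bonds, the bond orders are of Wiberg's kind, in the IAO basis.

Where is the top of the path, and where do the two hydrogens stand there? Look at H8 between its two carbons and at H5 between oxygen and nitrogen: 49% into the stretch of the path in which the bonds change, the electronic energy at B3LYP-D3(BJ)/def2-SVP in the gas phase stands at 31.1 kcal/mol above the complex of the two partners; C3-H8 is 1.37 Å long (bond order 0.44), N1-H5 is 1.39 Å long (0.35), C8-H8 is 1.39 Å long (0.44), O5-H5 is 1.11 Å long (0.53). This is the saddle point itself, for the transition state lies at 49% of the stretch of the path in which the bonds change. On its position, the blind forecast that the transition state would be central holds: judged by how far the bond changes have come, the transition state is central.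

How high is that point? The path's own answer is a barrier in electronic energy above the complex of the two partners at B3LYP-D3(BJ)/def2-SVP in the gas phase that comes to 31.1 kcal/mol. A second functional on the same geometry yields a barrier in electronic energy above the complex of the two partners at ωB97M-V/def2-TZVP//B3LYP-D3(BJ)/def2-SVP in the gas phase that comes to 40.3 kcal/mol. The blind forecast of 38.0 kcal/mol for the barrier in electronic energy above the complex of the two partners at B3LYP-D3(BJ)/def2-SVP in the gas phase came out 6.9 kcal/mol too high.

Which hydrogen moves when? What has to be known is where each bond passes the midpoint of its change. On the carbon side, C8-H8 reaches half of its change at 49% of the stretch of the path in which the bonds change, and C3-H8 reaches half of its change at 50% of that stretch. On the side of the heteroatoms, O5-H5 reaches half of its change at 54% of that stretch, and N1-H5 reaches half of its change at 54% of that stretch. As to the sequence, the blind forecast that C3-H8 would change before N1-H5 along the path stays open: the calculation does not settle it.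

Is there any halt on the way, or does the ring of six pass through in a single sweep? The forecast that the path would run in one stage holds: the path runs in one stage.

What remains to be checked is the product end, where the former H8 belongs to C3 and H5 to N1 in the drawn products: 98% into the stretch of the path in which the bonds change, the electronic energy at B3LYP-D3(BJ)/def2-SVP in the gas phase stands at 0.0 kcal/mol above the complex of the two partners; C3-H8 is 1.10 Å long (bond order 0.87), N1-H5 is 1.03 Å long (0.83), C8-H8 is 1.91 Å long (0.04), O5-H5 is 1.76 Å long (0.07).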